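`C[C:2]([CH:1]=[CH2:6])=[CH2:8].C1CC1[CH:5]=[O:9]`

Six atoms carry all the change: C2, C1, C6, O9, C5 and C8, and at the saddle point these reacting atoms form a ring of six, in the exo arrangement. The partners are the diene `C=CC(=C)C`, with labels `C[C:2]([CH:1]=[CH2:6])=[CH2:8]`, and the aldehyde `O=CC1CC1`, with labels `C1CC1[CH:5]=[O:9]`. Reading the drawn structures: C8 and C6 are the two methylene ends of the diene, C2 bears the methyl group, C5 bears the cyclopropyl group and is doubly bonded to O9. Two bonds form. C8-C5 forms, the new carbon-carbon link. C6-O9 forms, the new carbon-oxygen link. Inside the diene, C8-C2 drops to a single bond and C1-C6 drops to a single bond, while C2-C1 rises to a double bond. C5-O9 drops to a single bond. What comes out is `C[C:2]1=[CH:1][CH2:6][O:9][C@H:5](C2CC2)[CH2:8]1`, with the cyclopropyl group still on C5 and the methyl group still on C2.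

Note to self on the set-up: the saddle point and the minima on both sides were optimised at B3LYP-D3(BJ)/def2-SVP in the gas phase, and each of the other levels is a single point on those structures. Questions to carry along: how high is the barrier at the geometry's own level? What does each of the other levels give for the same saddle point? By how much does each differ from the geometry's own level?

Convention before any energy: barriers are counted from the separated molecules; unless something else is named they are given in electronic energy, in the gas phase, at B3LYP-D3(BJ)/def2-SVP. For the barriers, the barrier in electronic energy above the separated molecules in the gas phase, always with the saddle point and the minima on both sides as optimised at B3LYP-D3(BJ)/def2-SVP, comes to 24.8 kcal/mol at B3LYP-D3(BJ)/def2-SVP, 27.7 kcal/mol at B3LYP-D3(BJ)/def2-TZVP, 27.3 kcal/mol at M06-2X/6-31G(d), 29.5 kcal/mol at ωB97M-V/def2-TZVP, 27.9 kcal/mol at ωB97X-D/def2-SVP and 30.4 kcal/mol at ωB97X-D/def2-TZVP.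

Reaction energies, kept apart from the barriers. The geometry's own level yields a -24.7 kcal/mol reaction energy in electronic energy between the separate, relaxed molecules of the two sides at B3LYP-D3(BJ)/def2-SVP in the gas phase. With the other basis set comes a -17.2 kcal/mol reaction energy in electronic energy between the separate, relaxed molecules of the two sides at B3LYP-D3(BJ)/def2-TZVP//B3LYP-D3(BJ)/def2-SVP in the gas phase. Next in my order of names is a -30.4 kcal/mol reaction energy in electronic energy between the separate, relaxed molecules of the two sides at M06-2X/6-31G(d)//B3LYP-D3(BJ)/def2-SVP in the gas phase. Then there is a -24.8 kcal/mol reaction energy in electronic energy between the separate, relaxed molecules of the two sides at ωB97M-V/def2-TZVP//B3LYP-D3(BJ)/def2-SVP in the gas phase. The remaining pair of levels returns a -30.5 kcal/mol reaction energy in electronic energy between the separate, relaxed molecules of the two sides at ωB97X-D/def2-SVP//B3LYP-D3(BJ)/def2-SVP in the gas phase and a -23.7 kcal/mol reaction energy in electronic energy between the separate, relaxed molecules of the two sides at ωB97X-D/def2-TZVP//B3LYP-D3(BJ)/def2-SVP in the gas phase.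

Now the shifts of the barrier, same order of levels. Set against B3LYP-D3(BJ)/def2-SVP, B3LYP-D3(BJ)/def2-TZVP//B3LYP-D3(BJ)/def2-SVP raises the barrier, counted from the separated molecules, by 2.9 kcal/mol, both in electronic energy in the gas phase. Set against B3LYP-D3(BJ)/def2-SVP, M06-2X/6-31G(d)//B3LYP-D3(BJ)/def2-SVP raises the barrier, counted from the separated molecules, by 2.5 kcal/mol, both in electronic energy in the gas phase. Set against B3LYP-D3(BJ)/def2-SVP, ωB97M-V/def2-TZVP//B3LYP-D3(BJ)/def2-SVP raises the barrier, counted from the separated molecules, by 4.8 kcal/mol, both in electronic energy in the gas phase. Set against B3LYP-D3(BJ)/def2-SVP, ωB97X-D/def2-SVP//B3LYP-D3(BJ)/def2-SVP raises the barrier, counted from the separated molecules, by 3.1 kcal/mol, both in electronic energy in the gas phase. Set against B3LYP-D3(BJ)/def2-SVP, ωB97X-D/def2-TZVP//B3LYP-D3(BJ)/def2-SVP raises the barrier, counted from the separated molecules, by 5.7 kcal/mol, both in electronic energy in the gas phase.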